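How high is the barrier for this catalytic step? Here it is, a ruthenium hydride meeting a bicyclic ketone: `CC1(C)[C@@H]2CC[C@@]1(c1nc(-c3ccc(F)cc3)no1)[C:1](=[O:6])C2.[RuH:3]<-1<-2<-3<-4<-56(<-[NH:5](C)CC[O]6)<-[c]6([cH]1[c]5(C)[cH]2[c]3([cH]64)C)C>>CC1(C)[C@@H]2CC[C@@]1(c1nc(-c3ccc(F)cc3)no1)[C@@H:1]([OH:6])C2.[Ru:3]<-1<-2<-3<-4<-56(<-[cH]7[c]1([cH]2[c]5([cH]3[c]47C)C)C)[N:5](CC[O]6)C`.

The drawing shows a transfer of two hydrogens, one from ruthenium and one from nitrogen, to a carbonyl group. In the starting complex Ru3 holds mesitylene and an amino alkoxide. Ru3 also holds H3, and N5 of the arm holds H5. The ketone carbon C1 sits in a bicyclic frame with a gem-dimethyl bridge, and the ring carbon beside it carries an oxadiazole ending in a fluorophenyl group. By the drawing, C1-H3 and O6-H5 form, and Ru3-H3 and N5-H5 break. Both energies and geometries were computed with OrbMol v2 (a neural network potential). At the start and at the end the two molecules lie together as a single complex.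

The forecaster saw the drawing, the kind of step, the method and a note on the starting form, but no number. The forecaster pictured hydride H3 and the acidic proton H5 crossing in one uneven outer-sphere step, with the carbonyl staying off the metal and the proton following late, as O6 gained basicity only once C1 filled with charge. It reasoned that the mesitylene ring and the alkoxide arm fed electron density to the metal and made the hydride quite nucleophilic. It added that the same arm could donate into the vacated site of the amido product, and that the tether held N5-H5 rigid and well aligned. It judged that the oxadiazole made C1 more electrophilic and that going tetrahedral relieved some angle strain, whereas the quaternary neighbour and the gem-dimethyl bridge crowded the approach and pushed the barrier up modestly. It expected the trade of ketone and metal hydride for alcohol and amido complex to run somewhat uphill, with those same helps offsetting most of the cost. It concluded that the saddle point should sit fairly central along the path.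

Now to the calculation. OrbMol v2 approximates ωB97M-V/def2-TZVPD, and a small network taught at that level on similar steps corrected its electronic energies. Zero-point energy is left out of the electronic energies, while a hydrogen moves in this step. Gas-phase electronic energy is meant, measured from the starting minimum. The path passes through a saddle point 17.0 kcal/mol above the start. Just one starting arrangement and conformer of the partners was followed. Counted from the start, the final form is 1.8 kcal/mol higher, which leaves a barrier that comes to 15.2 kcal/mol for the way back. For the barrier the guess came to 12.0 kcal/mol, 5.0 kcal/mol too low, and for end minus start the guess stood at 3.0 kcal/mol, 1.2 kcal/mol too high.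

No bond lengths are given for the start and the end, as too few were checked. At the top C1-H3 stands at 1.44 Å, and Ru3-H3 is 1.79 Å at the top. For C1-H3 in the transition state the guess stood at 1.50 Å, 0.06 Å too long, and the guess of 1.73 Å for Ru3-H3 at the transition state turned out 0.06 Å too short. At the top N5-H5 comes to 1.05 Å, and O6-H5 stands at 1.62 Å at the top. At this saddle point the hydride is in motion, and the proton stays on nitrogen. At the top O6-C1 reads 1.26 Å, and Ru3-N5 is 2.13 Å at the top. The angle Ru3-H3-C1 measures 147° at the top, and the angle N5-H5-O6 is 160° at the top. A stop on the way, at an ion pair in which only the hydride has moved, is not ruled out by this method, and it would mean a second saddle point.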